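`N/[N:4]=[N:7]/[C:8](N)(N)[CH2:1][CH3:3]`

Six atoms make up the ring in which the bonds change at the saddle point: H3, C3, C1, C8, N7 and N4. In the reactant `N/[N:4]=[N:7]/[C:8](N)(N)[CH2:1][CH3:3]` five of them already stand in a chain. C3 is the methyl carbon of an ethyl group, C1 is its methylene neighbour, and C8 is the carbon that also bears two amino groups. N7 is attached to C8 and is drawn with a double bond to N4, which carries a further amino group. H3 sits on C3.

Read against the products `N[NH:4][N:7]=[C:8](N)N` and `[CH2:3]=[CH2:1]`, the changes are these. C3-H3 breaks and N4-H3 forms, so the hydrogen moves from one end of the chain to the other. C8-C1 breaks, which sets the two carbons of the ethyl group free as ethene. Within that fragment C1-C3 rises to a double bond. In the remaining fragment C8-N7 rises to a double bond and N7-N4 drops to a single bond. One molecule has become two.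

The structures say which bonds change; they say nothing about the cost. How high is the barrier of this step, and how does the number move when other functionals and another basis set are applied to the same stationary points? How does the reaction energy respond to the same change?

A convention comes before the energies: what follows is electronic energy at B3LYP-D3(BJ)/def2-SVP in the gas phase wherever nothing else is named, with each barrier counted from the minimum at the reactant end of the path. At the geometry's own level the calculation gives a 52.3 kcal/mol barrier in electronic energy above the minimum at the reactant end of the path at B3LYP-D3(BJ)/def2-SVP in the gas phase. For the two ends of the path it gives a reaction energy of 27.6 kcal/mol in electronic energy between the minima at the two ends of the path at B3LYP-D3(BJ)/def2-SVP in the gas phase.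

The next functional in the series yields a 60.0 kcal/mol barrier in electronic energy above the minimum at the reactant end of the path at M06-2X/def2-TZVP//B3LYP-D3(BJ)/def2-SVP in the gas phase. Set against the starting value, going from B3LYP-D3(BJ)/def2-SVP to M06-2X/def2-TZVP//B3LYP-D3(BJ)/def2-SVP, in electronic energy in the gas phase, raises the barrier, counted from the minimum at the reactant end of the path, by 7.7 kcal/mol. The same single points give a reaction energy of 26.1 kcal/mol in electronic energy between the minima at the two ends of the path at M06-2X/def2-TZVP//B3LYP-D3(BJ)/def2-SVP in the gas phase.

The third functional yields a 62.2 kcal/mol barrier in electronic energy above the minimum at the reactant end of the path at ωB97M-V/def2-TZVP//B3LYP-D3(BJ)/def2-SVP in the gas phase. Here, going from B3LYP-D3(BJ)/def2-SVP to ωB97M-V/def2-TZVP//B3LYP-D3(BJ)/def2-SVP, in electronic energy in the gas phase, raises the barrier, counted from the minimum at the reactant end of the path, by 9.9 kcal/mol. For the step as a whole the calculation gives a reaction energy of 26.6 kcal/mol in electronic energy between the minima at the two ends of the path at ωB97M-V/def2-TZVP//B3LYP-D3(BJ)/def2-SVP in the gas phase.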